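Bonds to make and break in this one: `O=Cc1cn[c:6]([N:1]=[N+:7]=[N-:9])[n:3]c1>>O=Cc1cn[c:6]2[n:1][n:7][n:9][n:3]2c1`. The step drawn here, read from left to right, is an azide-tetrazole ring closure.

N3-N9 is the one new bond to make. Nothing on the list of changes is a bond that breaks outright, and no atom enters or leaves, so reactant and product are isomers. No hydrogen moves anywhere. Two further bonds change by their computed bond orders: C6-N1 gains double-bond character, and the order of N7-N9 goes down.

Now the reactant, atom by atom. Its ring has six members, four carbons and two nitrogens. C6 is one of those carbons, and it stands between the two ring nitrogens, N3 on one side and an unlabelled nitrogen on the other. C6 carries the azide group through N1, and the chain runs N1, N7, N9 in a straight sequence of bonds. As drawn, N1 is double-bonded to N7 and N7 double-bonded to N9, with a formal plus charge on N7 and a formal minus charge on the end atom N9. N3 has two ring neighbours, C6 and a ring carbon bearing hydrogen, and carries no charge. The aldehyde group stands on the ring carbon opposite C6, and none of its atoms carries a label. The two remaining ring carbons each bear one hydrogen.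

New in the product is a five-membered ring made of C6, N1, N7, N9 and N3, fused to the six-membered ring through the shared atoms C6 and N3. N3 now has three ring bonds, and the formal charges of the azide group are gone.

Geometries from B3LYP-D3(BJ)/def2-SVP; on them electronic energies in the gas phase, barriers from the reactant at its lowest located minimum. From B3LYP/def2-SVP to B3LYP-D3(BJ)/def2-SVP this step's barrier goes from 25.5 kcal/mol to 25.0 kcal/mol: by -0.5 kcal/mol. In its class, 355 steps computed alike, the same change comes to -0.6 kcal/mol in the median and to between -1.0 kcal/mol and -0.5 kcal/mol in eight of ten: this step lies at the upper edge of that span. For a next step of this class computed alike: add the class's median to the barrier at B3LYP/def2-SVP and allow for 0.4 kcal/mol: so near the sum came to the barrier at B3LYP-D3(BJ)/def2-SVP in eight of ten or more of these steps. Tried on this step: 24.9 kcal/mol expected, 25.0 kcal/mol found at B3LYP-D3(BJ)/def2-SVP: off by 0.1 kcal/mol, inside the allowance.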